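Question: what happens in the step `COC(=O)[CH:4]=[N+:5]=[N-:6].COC[CH:7]=[S:1]>>COC[C@H:7]1[N:6]=[N:5][C@@H:4](C(=O)OC)[S:1]1`, where partner A is `COC(=O)[CH:4]=[N+:5]=[N-:6]`, which bears C4, N5 and N6, and partner B is `COC[CH:7]=[S:1]`, which bears S1 and C7, and how high is its barrier?

The frontier orbitals of partner A are the HOMO of partner A at -6.8 eV at B3LYP-D3(BJ)/def2-SVP and the LUMO of partner A at -2.0 eV at B3LYP-D3(BJ)/def2-SVP. Those of partner B are the HOMO of partner B at -6.1 eV at B3LYP-D3(BJ)/def2-SVP and the LUMO of partner B at -2.3 eV at B3LYP-D3(BJ)/def2-SVP. Which occupied orbital lies closer to which empty one? In the calculation, the gap from the HOMO of partner B to the LUMO of partner A at B3LYP-D3(BJ)/def2-SVP, 4.1 eV, is smaller than the gap from the HOMO of partner A to the LUMO of partner B at B3LYP-D3(BJ)/def2-SVP, 4.5 eV.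

The step drawn here, read from left to right, is a 1,3-dipolar cycloaddition of a diazo compound to a thiocarbonyl group.

Two bonds must form, C4-S1 and N6-C7, and they close the product ring of five atoms: C4, N5, N6, C7 and S1. C4-N5 drops to a single bond, and S1-C7 drops to a single bond. C4 carries the ester group, and C7 carries the methoxymethyl group. Does one new bond run ahead of the other, and where between reactant and product does the transition state lie?

At the transition state the reacting atoms form a ring of five atoms, and the optimised structure has a single imaginary frequency of 365i cm-1. The new bonds there stand at C4-S1 at 2.46 Å and N6-C7 at 2.16 Å at the transition state. The path ends with C4-S1 at 1.84 Å at the product end of the path and N6-C7 at 1.46 Å. For the progress of each bond, the bond orders are of Wiberg's kind, in the IAO basis and the charges are IAO charges, at B3LYP-D3(BJ)/def2-SVP. Here C4-S1 has covered 34% of the way to its product bond order at the transition state, and N6-C7 has covered 35% of the way to its product bond order. At the transition state, N6-C7 and C4-S1 are about equally far along, and along the path N6-C7 and C4-S1 change together. The path has a single stage, and the transition state is early.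

Which way does charge move on the way to this point? Partner A has given up 0.11 e of charge at the transition state, and partner B has taken up 0.11 e of charge at the transition state.

Energies come next: read every energy as electronic energy at ωB97M-V/def2-TZVP on geometries from B3LYP-D3(BJ)/def2-SVP in the gas phase unless the sentence names something else, and every barrier as measured from the separated molecules. What does it cost to bend each partner into shape? The electronic distortion energy of partner A at B3LYP-D3(BJ)/def2-SVP in the gas phase, 17.4 kcal/mol, is larger than that of partner B, 6.6 kcal/mol. The balance of cost and attraction is this: the 17.4 kcal/mol of electronic energy to distort partner A, the 6.6 kcal/mol of electronic energy to distort partner B and the electronic interaction energy of -20.6 kcal/mol between them add up to the barrier of 3.4 kcal/mol in electronic energy above the separated molecules at B3LYP-D3(BJ)/def2-SVP in the gas phase.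

How high is the climb? The calculation gives a barrier of 8.2 kcal/mol at ωB97M-V/def2-TZVP//B3LYP-D3(BJ)/def2-SVP in the gas phase, in electronic energy, above the separated molecules. Where does the step end? It closes with a -31.0 kcal/mol reaction energy at ωB97M-V/def2-TZVP//B3LYP-D3(BJ)/def2-SVP in the gas phase, in electronic energy, between the separate, relaxed molecules of the two sides.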